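`C[CH:5]=[N+:6]=[N-:3].CC(=O)N=[C:1]=[S:7]`

Two new bonds have to be made here: C5-S7 forms, and N3-C1 forms. Alongside them, C5-N6 drops to a single bond and S7-C1 drops to a single bond. A sceptic checks that list against the drawing: `C[CH:5]=[N+:6]=[N-:3].CC(=O)N=[C:1]=[S:7]>>CC(=O)/N=[C:1]1\[N:3]=[N:6][C@@H:5](C)[S:7]1`.

Read the left side atom by atom. In `C[CH:5]=[N+:6]=[N-:3]`, C5 carries a methyl group and one hydrogen and is double-bonded to N6, the middle nitrogen, which bears the formal positive charge. N3 is the terminal nitrogen and bears the formal negative charge. In `CC(=O)N=[C:1]=[S:7]`, C1 stands between S7 and a nitrogen, and that nitrogen carries the acetyl group.

Now the right side. S7 is joined to C5 and to C1, and N3 is joined to C1 and to N6. C1 keeps its double bond to the nitrogen with the acetyl group. C5 now has four different neighbours: its methyl group, its hydrogen, S7 and N6. The product holds a ring of five atoms, and the formal charges of the left side are gone.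

As drawn, from left to right, this step is a 1,3-dipolar cycloaddition of a diazo compound to an isothiocyanate. This way round at the carbon-sulfur double bond is one of several ways in which these two partners could add: at either double bond of the isothiocyanate group, and either way round at each; calculation alone does not settle which way such partners take in an experiment.

Two conventions have to be pinned down before any number is believed. Here the level is B3LYP-D3(BJ)/def2-SVP in the gas phase, energies are told in electronic energy and a barrier is measured from the complex of the two partners, save where something else is named. Bond orders are Wiberg bond orders in the IAO basis.

Start with the two pairs of atoms that must meet: how long are C5-S7 and N3-C1 at a point on the climb? 23% into the stretch of the path in which the bonds change, the electronic energy at B3LYP-D3(BJ)/def2-SVP in the gas phase stands at 17.5 kcal/mol above the complex of the two partners; C5-S7 is 2.67 Å long (bond order 0.12), N3-C1 is 2.32 Å long (0.16).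

Where does the transition state lie? 47% of the stretch of the path in which the bonds change lies before the transition state.

How far have the two forming bonds come there? At the transition state the two forming bonds stand, on average, at 38% of their change in bond order; under 40% counts as early and over 60% as late, so it is early; the per cent of the stretch measures something else, the place on the way.

And how high is that transition state? The calculation gives a barrier of 22.5 kcal/mol above the complex of the two partners, in electronic energy at B3LYP-D3(BJ)/def2-SVP in the gas phase. Beside it stands a barrier of 21.8 kcal/mol above the complex of the two partners, in electronic energy at ωB97M-V/def2-TZVP//B3LYP-D3(BJ)/def2-SVP in the gas phase. The path runs in one stage.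

Look again at C5-S7 and N3-C1: how long are they close to the limit of the stretch in which the bonds change? 98% into the stretch of the path in which the bonds change, the electronic energy at B3LYP-D3(BJ)/def2-SVP in the gas phase stands at 2.1 kcal/mol below the complex of the two partners; C5-S7 is 2.02 Å long (bond order 0.88), N3-C1 is 1.51 Å long (0.96). The path goes on beyond the point at 98% of that stretch: the energy there is still 5.7 kcal/mol above the minimum at the product end of the path. For the whole step, the computed figure is a -7.8 kcal/mol reaction energy between the minima at the two ends of the path, in electronic energy at B3LYP-D3(BJ)/def2-SVP in the gas phase. This step's reaction energy is better taken from ωB97M-V/def2-TZVP, which on the same geometries gives -18.3 kcal/mol.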